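How high is the barrier in `CC(C)(C)[N:3]=[N+:7]=[N-:2].c1coc([C:1]#[CH:4])n1>>CC(C)(C)[n:3]1[n:7][n:2][c:1](-c2ncco2)[cH:4]1`, and what does its transition state look like?

Good question, and we can take it the way somebody with only the drawing would. Seeing the two structures, the forecaster thought of the azide as a three-atom dipole that would reach for both carbons of the triple bond in one move.

The step drawn here, read from left to right, is a 1,3-dipolar cycloaddition of an azide to an alkyne.

Partner A is `CC(C)(C)[N:3]=[N+:7]=[N-:2]`, which bears N2, N3 and N7, and partner B is `[CH:4]#[C:1]c1ncco1`, which bears C1 and C4.

Now read the labels off the drawing. N3 carries the tert-butyl group, N7 stands in the middle of the azide, and N2 is its bare end. C1 carries the oxazole ring, and C4 is the terminal carbon with its hydrogen. Two bonds form, N3-C4 and N2-C1, and a ring of five atoms closes.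

Let us follow the forecast from there. The forecaster reasoned that the oxazole ring would lower the empty orbital of the alkyne and narrow its gap to the filled orbital of the azide. That should bring the barrier somewhat below that of a plain alkyl alkyne. The forecaster argued that the tert-butyl group and the tight ring-closing geometry would still keep the barrier up. For the lengths, the forecaster reasoned that N2-C1 would be the more advanced bond, since it mistook N2 for the more nucleophilic end, which in an azide is the substituted nitrogen, and C1 for the more electrophilic carbon, which here is the terminal C4. The forecaster expected N3-C4 to lag. It pictured both forming bonds as still long in a geometry already bent toward the ring, and it concluded that the transition state would sit in the middle of the path.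

Now we can turn to the calculation, and the geometry of the saddle point comes first. The optimised structure has N3-C4 at 2.14 Å at the transition state.

The forecast of 2.28 Å for N3-C4 proved 0.14 Å too long, which counts as a hit.

The calculation then places N2-C1 at 2.26 Å.

The forecast of 2.18 Å for N2-C1 proved 0.08 Å too short, which counts as a hit. The guess that N2-C1 would lead and N3-C4 lag does not hold, though: N3-C4 is the shorter of the two.

For scale, the finished ring has N3-C4 at 1.35 Å at the product end of the path and N2-C1 at 1.36 Å. The saddle point carries a single imaginary frequency of 395i cm-1. In that motion, N3-C4 makes up 41% of the stretching of the two forming bonds in the imaginary mode, and N2-C1 makes up 59% of the stretching of the two forming bonds in the imaginary mode.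

Next we need a measure of bonding, and a word on its kind. The bond orders are of Wiberg's kind, in the IAO basis, at B3LYP-D3(BJ)/def2-SVP. The two forming bonds show a bond order of 0.31 for N3-C4 at the transition state and a bond order of 0.26 for N2-C1. Inside the partners, the same structure has a bond order of 1.46 for N3-N7, a bond order of 2.15 for N7-N2 and a bond order of 2.46 for C4-C1. Set against the two ends of the path, N3-C4 has made 23% of its change in bond order, and N2-C1 has made 20% of its change in bond order. The two forming bonds have made 22% of their change in bond order on average. The pair also shows a synchronicity of 0.92 at the transition state, and N3-C4 and N2-C1 are about equally far along at the transition state.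

So where on the path does this saddle point lie? The blind forecast that the transition state would be central does not hold: this is an early transition state.

That leaves the energies, and the convention for them comes before any figure. The level is ωB97M-V/def2-TZVP//B3LYP-D3(BJ)/def2-SVP in the gas phase, the energies are given in electronic energy and a barrier is counted from the separated molecules, unless something else is named. To reach the saddle point each partner has to distort, and the electronic distortion energy of partner A at B3LYP-D3(BJ)/def2-SVP in the gas phase, 16.2 kcal/mol, is larger than that of partner B, 9.8 kcal/mol. Against this stands an electronic interaction energy of -12.3 kcal/mol between the two distorted partners at the transition state at B3LYP-D3(BJ)/def2-SVP in the gas phase. As for the frontier orbitals of the separate molecules, the gap from the HOMO of partner B to the LUMO of partner A at B3LYP-D3(BJ)/def2-SVP, 6.1 eV, is larger than the gap from the HOMO of partner A to the LUMO of partner B at B3LYP-D3(BJ)/def2-SVP, 5.6 eV. Over the whole step the calculation gives a -78.4 kcal/mol reaction energy between the separate, relaxed molecules of the two sides, in electronic energy at ωB97M-V/def2-TZVP//B3LYP-D3(BJ)/def2-SVP in the gas phase.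

Now for the climb you asked about. One estimate of it is a 13.8 kcal/mol barrier above the separated molecules, in electronic energy at B3LYP-D3(BJ)/def2-SVP in the gas phase. The answer to your question is an 18.7 kcal/mol barrier above the separated molecules, in electronic energy at ωB97M-V/def2-TZVP//B3LYP-D3(BJ)/def2-SVP in the gas phase. The blind forecast of 21.0 kcal/mol for the barrier in electronic energy above the separated molecules at ωB97M-V/def2-TZVP//B3LYP-D3(BJ)/def2-SVP in the gas phase proved 2.3 kcal/mol too high.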